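Which bonds have to be made and broken in `C[C:2](=O)[CH2:4]/[C:3](C)=[CH:8]\C>>C[C:2](=O)[CH:8](C)[C:3](C)=[CH2:4]`? C2-C8 forms and C4-C2 breaks. Alongside them, C4-C3 rises to a double bond and C3-C8 drops to a single bond. Reading the drawn structures, C2 is the carbonyl carbon, and it keeps its oxygen and its methyl group while it changes its carbon partner. C3 carries a methyl group on both sides of the arrow, and so does C8. C4 starts as the carbon between C2 and C3 and ends as a methylene end.

What has to be known before any barrier can be trusted as a statement about this step? A barrier is always a barrier at some level, so the level of the geometries comes to mind at once. The saddle point and the minima on both sides were optimised at B3LYP-D3(BJ)/def2-SVP in the gas phase. At the saddle point, C2, C4, C3 and C8 form a ring of four atoms. Every other level here is a single point on those geometries.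

Three questions stay open. How high is the saddle point? How do the two ends of the path compare? And how far do the numbers differ from level to level?

Energies are given in electronic energy at B3LYP-D3(BJ)/def2-SVP in the gas phase, unless something else is named, and a barrier is counted from the minimum at the reactant end of the path. For the saddle point, the calculation gives a 60.4 kcal/mol barrier in electronic energy above the minimum at the reactant end of the path at B3LYP-D3(BJ)/def2-SVP in the gas phase. The two minima are related by a 2.1 kcal/mol reaction energy in electronic energy between the minima at the two ends of the path at B3LYP-D3(BJ)/def2-SVP in the gas phase.

What does the next name give on those geometries, with its basis set unchanged? On the same geometries there stands a 62.0 kcal/mol barrier in electronic energy above the minimum at the reactant end of the path at B3LYP/def2-SVP//B3LYP-D3(BJ)/def2-SVP in the gas phase, alongside a 2.9 kcal/mol reaction energy in electronic energy between the minima at the two ends of the path at B3LYP/def2-SVP//B3LYP-D3(BJ)/def2-SVP in the gas phase. A sceptic wants that difference stated outright: set against B3LYP-D3(BJ)/def2-SVP, B3LYP/def2-SVP//B3LYP-D3(BJ)/def2-SVP raises the barrier, counted from the minimum at the reactant end of the path, by 1.7 kcal/mol, both in electronic energy in the gas phase.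

One level remains, and it carries another basis set as well as another name. Its single points on those geometries yield a 63.3 kcal/mol barrier in electronic energy above the minimum at the reactant end of the path at ωB97M-V/def2-TZVP//B3LYP-D3(BJ)/def2-SVP in the gas phase. For the two ends of the path they yield a 1.1 kcal/mol reaction energy in electronic energy between the minima at the two ends of the path at ωB97M-V/def2-TZVP//B3LYP-D3(BJ)/def2-SVP in the gas phase. And the difference from the geometry's own level? Set against B3LYP-D3(BJ)/def2-SVP, ωB97M-V/def2-TZVP//B3LYP-D3(BJ)/def2-SVP raises the barrier, counted from the minimum at the reactant end of the path, by 2.9 kcal/mol, both in electronic energy in the gas phase.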